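In the azimine `C/[N:5]=[N+:6](\C)[N-:7]C(=O)C(F)(F)F` the three nitrogen atoms form a chain: N5 bears a methyl group and is drawn with a double bond to N6, N6 bears a second methyl group and the formal positive charge, and N7 bears the formal negative charge and a trifluoroacetyl group, joined through its carbonyl carbon. In the alkene `C/[CH:9]=[CH:1]/OC(F)(F)F` the double bond runs between C9 and C1; C9 bears a methyl group and one hydrogen, and C1 bears one hydrogen and a trifluoromethoxy group, joined through its oxygen. The reaction as drawn is `C/[N:5]=[N+:6](\C)[N-:7]C(=O)C(F)(F)F.C/[CH:9]=[CH:1]/OC(F)(F)F>>C[N:5]1[N:6](C)[N:7](C(=O)C(F)(F)F)[C@H:1](OC(F)(F)F)[C@H:9]1C`. The step drawn here, read from left to right, is a 1,3-dipolar cycloaddition of an azimine to an alkene.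

The two ends of the azimine chain, N5 and N7, are the atoms that take up the alkene, and the central atom N6 forms no new bond. Two bonds form: N5-C9 and N7-C1. The methyl-bearing nitrogen N5 thus pairs with the methyl-bearing carbon C9, and the nitrogen with the trifluoroacetyl group, N7, pairs with the carbon that bears the trifluoromethoxy group, C1. N5-N6 drops to a single bond, and C9-C1 drops to a single bond. What is new in the product is a five-membered ring of three nitrogen atoms and two carbon atoms, carrying no formal charge, with C1 and C9 drawn as stereocentres: C1 now bears N7 beside its trifluoromethoxy group, and C9 bears N5 beside its methyl group.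

Both barriers are electronic energies in the gas phase, counted from the separated molecules, on geometries from B3LYP-D3(BJ)/def2-SVP. The transition state computed for this step is the endo one. Endo and exo go by the alkene's methyl group here, and not by its ether group. +9.0 kcal/mol: by so much this step's barrier moves from B3LYP-D3(BJ)/def2-SVP, 7.8 kcal/mol, to B3LYP-D3(BJ)/def2-TZVP, 16.8 kcal/mol. Over 162 steps of the class, computed alike, that change has a median of +6.4 kcal/mol; its middle eight tenths run from +4.5 kcal/mol to +7.8 kcal/mol: this step lies over the upper end of that span. Add the class's median to a barrier at B3LYP-D3(BJ)/def2-SVP: in eight of ten or more of these steps the sum lay within 1.9 kcal/mol of the barrier at B3LYP-D3(BJ)/def2-TZVP; on a next step of the class allow for as much. For this step the sum did not come within the allowance: 14.2 kcal/mol, 2.6 kcal/mol from its barrier at B3LYP-D3(BJ)/def2-TZVP; without the median added the miss is 9.0 kcal/mol; this step is itself among the 162 steps counted.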